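The forecaster's first thought went to the ring nitrogen of the substrate and the benzylic carbon of the fluorobenzyl bromide: `O=C(c1c[n:4]cc2[C@H]([C@H](Cc21)O)C)OC.c1c(ccc([CH2:8][Br:2])c1)F>>[C@@H]1(Cc2c(c[n+:4]([CH2:8]c3ccc(F)cc3)cc2[C@H]1C)C(=O)OC)O.[Br-:2]`. What happens here is a halide displacement at carbon by a pyridine-type ring nitrogen. The substrate is a pyridine ring fused to a five-membered carbon ring that bears a hydroxyl group and a methyl group, and the pyridine ring also carries an ester group. The fluorobenzyl bromide has the bromine on the benzylic carbon C8 and a fluorine para to it on the benzene ring. Both reactants are neutral as drawn, and the products are a cation with a formal positive charge on N4 and a bromide anion. N4-C8 forms and C8-Br2 breaks.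

The forecaster pictured N4 attacking C8 from the back as the bromide left in a single displacement. It reasoned that only the attraction within the ion pair would offset the cost of separating the charges. That cost should make the barrier high. The forecaster thought that the benzylic position and a good leaving group would both bring the barrier down. The ester group should weaken the nitrogen as a nucleophile and raise the barrier a little. The alkyl ring fusion should give some donation back. Attack at N4 was thought to be open because the forecaster saw no substituent on either flanking position. The forecaster concluded with one figure for the barrier after weighing these effects. At the saddle point C8-Br2 should be well stretched. The forecaster reasoned that the benzylic system would favour a somewhat loose geometry, with N4-C8 kept noticeably longer than in the product.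

What does the calculation say? The source of structures and energies is OrbMol v2, a neural network potential. Numbers mean gas-phase electronic energy, counted from the complex of the two partners, unless said otherwise. How high is the barrier? The calculation returns a 29.8 kcal/mol barrier. The blind forecast of 23.0 kcal/mol for the barrier lay 6.8 kcal/mol too low. The path was followed from a single initial conformer.

Next come the two bonds that change. Wiberg bond orders and charges were computed with GFN2-xTB. The computed structure has a bond order of 0.39 for N4-C8 at the saddle point and a bond order of 0.41 for C8-Br2. The bond that breaks shows a C8-Br2 length of 1.97 Å at the path's start and C8-Br2 at 2.61 Å at the saddle point. The forecast of 2.50 Å for C8-Br2 lay 0.11 Å too short. The bond that forms shows N4-C8 measuring 1.49 Å at the product end and N4-C8 at 1.92 Å in the transition state. The forecast of 2.08 Å for N4-C8 ended up 0.16 Å too long. The potential approximates ωB97M-V in def2-TZVPD.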